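How much does the barrier of this step change from one level of theory to another?

Let us begin with the drawing of the reactant, `COC(=O)C[C@H:6](C)[C:2](=O)[CH:3]=[N+:9]=[N-:4]`. C2 is a ketone carbon. On one side it carries C6, which bears a methyl group, a hydrogen and a methylene group leading on to the methyl ester. On the other side it carries C3, which bears one hydrogen and the diazo group made of N9 and N4. In the product `COC(=O)C[C@H:6](C)[CH:3]=[C:2]=O`, C6 stands on C3, and N9 and N4 have left as `[N:9]#[N:4]`. So C6-C2 breaks, C3-N9 breaks, C6-C3 forms, C2-C3 rises to a double bond, and N9-N4 rises to a triple bond. The step drawn here, read from left to right, is a Wolff rearrangement.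

The saddle point of this step and the minima on both sides were optimised at B3LYP-D3(BJ)/def2-SVP, and every other level here is a single point on those geometries. Two questions stay open. How high is the barrier at that level? And what do ωB97X-D/def2-SVP and ωB97X-D/def2-TZVP give for the same saddle point?

Barriers are counted from the reactant at its lowest located minimum; unless something else is named they are given in electronic energy, in the gas phase, at B3LYP-D3(BJ)/def2-SVP. For this step the calculation finds a 44.5 kcal/mol barrier in electronic energy above the reactant at its lowest located minimum at B3LYP-D3(BJ)/def2-SVP in the gas phase. With another functional on the same basis set, single points on those geometries yield a 46.6 kcal/mol barrier in electronic energy above the reactant at its lowest located minimum at ωB97X-D/def2-SVP//B3LYP-D3(BJ)/def2-SVP in the gas phase. With that functional and another basis set, single points on the same geometries yield a 41.5 kcal/mol barrier in electronic energy above the reactant at its lowest located minimum at ωB97X-D/def2-TZVP//B3LYP-D3(BJ)/def2-SVP in the gas phase.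

What about the two ends of the step, the reactant on one side and the separate product molecules on the other? Beginning with the level of the geometry, the step has a reaction energy in electronic energy between the separate, relaxed molecules of the two sides at B3LYP-D3(BJ)/def2-SVP in the gas phase that comes to -20.9 kcal/mol. Next comes a reaction energy in electronic energy between the separate, relaxed molecules of the two sides at ωB97X-D/def2-SVP//B3LYP-D3(BJ)/def2-SVP in the gas phase that comes to -23.4 kcal/mol. The third entry is a reaction energy in electronic energy between the separate, relaxed molecules of the two sides at ωB97X-D/def2-TZVP//B3LYP-D3(BJ)/def2-SVP in the gas phase that comes to -28.7 kcal/mol.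

How large is the difference in the barrier from the geometry's own level? Take the levels in the same order. Going from B3LYP-D3(BJ)/def2-SVP to ωB97X-D/def2-SVP//B3LYP-D3(BJ)/def2-SVP, in electronic energy in the gas phase, raises the barrier, counted from the reactant at its lowest located minimum, by 2.1 kcal/mol. And for the third level, going from B3LYP-D3(BJ)/def2-SVP to ωB97X-D/def2-TZVP//B3LYP-D3(BJ)/def2-SVP, in electronic energy in the gas phase, lowers the barrier, counted from the reactant at its lowest located minimum, by 3.0 kcal/mol.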